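Student: How much does this step's barrier depend on the kind of calculation, and what do I allow for on a next step of its class?

Tutor: Start from the groups that sit on the reacting atoms in `C/[CH:3]=[CH:6]\O.C=[C:9](C)[NH2:1]>>C=[C:9](C)[CH:3](C)[CH:6](O)[NH2:1]`. In this step a carbon-carbon bond forms, a carbon-nitrogen bond forms, a carbon-nitrogen bond breaks and a carbon-carbon double bond becomes a single bond; the steps of its class, steps that start from two molecules, taken from a public data set and computed anew, all share this pattern of bonds between the same elements. The class takes in which changing bonds share an atom and leaves out all else in a structure; in size the members go up to 10 non-hydrogen atoms.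

One molecule, `C/[CH:3]=[CH:6]\O`, is an enol: C3 and C6 are the two ends of its double bond, C3 bears a methyl group and a hydrogen, and C6 bears the hydroxyl group and a hydrogen. The other, `C=[C:9](C)[NH2:1]`, is an enamine: C9 bears the amino group through N1, a methyl group and a double bond to a methylene end. Two bonds form and one breaks: C9-C3 and N1-C6 form, and C9-N1 breaks, while C6-C3 drops to a single bond. At the saddle point the reacting atoms C9, C3, C6 and N1 form a ring of four atoms. In the product, `C=[C:9](C)[CH:3](C)[CH:6]([NH2:1])O`, C9 bears C3 in place of N1, C3 bears C9 beside its methyl group, and C6 bears the amino group beside its hydroxyl group.

The geometries come from B3LYP-D3(BJ)/def2-SVP; the barriers, electronic energies in the gas phase, count from the separated molecules. Between M06-2X/def2-TZVP and ωB97M-V/def2-TZVP this step's barrier moves by -0.7 kcal/mol: from 59.8 kcal/mol to 59.1 kcal/mol. In its class, 217 steps computed alike, the same change comes to -0.9 kcal/mol in the median and to between -2.0 kcal/mol and +0.2 kcal/mol in eight of ten: this step lies inside that span. The class moves by -0.9 kcal/mol in the median, by less than its allowance; on a single step the median may help or not; what carries over to a next step computed alike is the barrier at M06-2X/def2-TZVP plus the class's median, with an allowance of 1.1 kcal/mol, as an estimate of the barrier at ωB97M-V/def2-TZVP: eight of ten or more of the counted steps lay inside. Taken as it is, this step's barrier at M06-2X/def2-TZVP misses the one at ωB97M-V/def2-TZVP by 0.7 kcal/mol; with the median added the sum reads 58.9 kcal/mol and misses by 0.2 kcal/mol: within the allowance. This step belongs to the 217 steps counted.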